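`N#C[CH2:2][C:8](=O)[CH:6]=[N+:1]=[N-:3]`

The bonds to make and break, C2-C6 on one side and C2-C8 and C6-N1 on the other, stand in the drawn reaction `N#C[CH2:2][C:8](=O)[CH:6]=[N+:1]=[N-:3]>>N#C[CH2:2][CH:6]=[C:8]=O.[N:1]#[N:3]`. As drawn, from left to right, this step is a Wolff rearrangement. The reactant is a diazo ketone. Its carbonyl carbon C8 has two carbon neighbours: C2, a methylene carbon carrying the cyano group, and C6, which carries one hydrogen and the diazo group. In that group N1, bonded to C6, has a formal positive charge and the end nitrogen N3 a formal negative charge. N1 and N3 leave as `[N:1]#[N:3]`, and N1-N3 rises to a triple bond. The new molecule `N#C[CH2:2][CH:6]=[C:8]=O` is a ketene: C8-C6 rises to a double bond, and C6 now bears C2 and its hydrogen. Counted from the reactant at its lowest located minimum: electronic energies, gas phase, geometries from B3LYP-D3(BJ)/def2-SVP throughout. From M06-2X/def2-TZVP to ωB97M-V/def2-TZVP this step's barrier goes from 42.0 kcal/mol to 37.7 kcal/mol: by -4.3 kcal/mol. Of its class 107 steps are computed alike: for them that move has a median of -4.0 kcal/mol, and eight of ten lie between -4.3 kcal/mol and -3.7 kcal/mol: this step lies at the lower edge of that span. In eight of ten or more of these steps the class's median, added to the barrier at M06-2X/def2-TZVP, gave the barrier at ωB97M-V/def2-TZVP to within 0.3 kcal/mol: on a next step of the class computed alike allow for that much. This step's own barriers, 42.0 kcal/mol at M06-2X/def2-TZVP and 37.7 kcal/mol at ωB97M-V/def2-TZVP, differ by 4.3 kcal/mol; adding the median gives 38.0 kcal/mol and leaves 0.3 kcal/mol: within the allowance. This step is one of the 107 steps counted.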